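I begin with what is drawn: `FC(F)(F)c1cccc(c1)COc1c(C(NC[C:6]#[CH:8])=O)cn(n1)C.[N-:4]=[N+:9]=[N:5]C1CCCCC1>>[n:9]1[n:4][c:6](CNC(c2c(OCc3cc(ccc3)C(F)(F)F)nn(C)c2)=O)[cH:8][n:5]1C1CCCCC1`. I read the substrate. C6 and C8 are the two carbons of the triple bond. C8 carries the hydrogen, and C6 carries the methylene group on the amide nitrogen. The amide carbonyl sits on a pyrazole ring, and that ring also bears a benzyl ether with a trifluoromethyl group. I read the cyclohexyl azide. N5 carries the cyclohexyl ring, N9 is the middle nitrogen, and N4 is the terminal one. Two bonds form, C8-N5 and C6-N4. In the product, C6, C8, N5, N9 and N4 make up the triazole ring. I commit to that reading.

As drawn, the step is a cycloaddition of an azide to a terminal alkyne that gives the 1,4-triazole.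

Now the forecaster. The forecaster was given the structures, the changing bonds, the method and the questions, but no number. The forecaster judged the alkyne to be unactivated. The forecaster reasoned that the methylene group would insulate the amide from the triple bond. The forecaster judged the pyrazole and the benzyl ether too remote to affect the electronics. The forecaster thought the cyclohexyl azide a plain alkyl azide. The main cost should be bending the azide and the alkyne away from linearity. The forecaster assumed that neither partner would be strongly polarised. The forecaster inferred a value for the barrier from that cost.

Then the two forming bonds. The forecaster expected C8-N5 to be the shorter one at the saddle point. The forecaster reasoned that C8 would approach closely because it carried only hydrogen. The forecaster expected C6-N4 to be the longer one because it formed at the substituted alkyne carbon and involved the terminal azide nitrogen. The forecaster concluded with one length for each bond.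

I turn to the calculation.

The neural network potential OrbMol v2 provided the coordinates and energies. The potential was built to copy ωB97M-V with def2-TZVPD. A small network trained on related steps at the potential's target DFT level corrected geometries and energies alike.

Values are gas-phase electronic energy, measured from the isolated molecules.

The whole step comes to a -77.4 kcal/mol reaction energy, between the separate, relaxed molecules of the two sides. The climb is what I care about. The calculation yields a 15.2 kcal/mol barrier. The blind guess of 20.0 kcal/mol for the barrier lies 4.8 kcal/mol over the calculated value. A single initial conformer underlies the barrier.

I look at the transition state. Bond orders (Wiberg) and charges are from GFN2-xTB. The alkyne pair shows a C8-C6 bond order of 2.58 in the transition structure. The azide shows an N5-N9 bond order of 1.46 and an N9-N4 bond order of 2.10.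

I take the new bond at C8. I write down a C8-N5 bond order of 0.28 and C8-N5 at 2.09 Å at the saddle point. The guess of 2.05 Å for C8-N5 is 0.04 Å shorter than the calculated value. The product has C8-N5 at 1.35 Å at the end of the path.

I take the new bond at C6. The product has a C6-N4 distance of 1.36 Å at the path's end. The saddle point has a C6-N4 bond order of 0.26 in the transition structure and C6-N4 at 2.17 Å in the transition state. The forecast of 2.22 Å for C6-N4 is 0.05 Å longer than the calculated value.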